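The groups at the reacting atoms can be read from the reaction as drawn, `C=[CH:3]C.N[C:8](=O)[N:9](O)O>>C=[C:3](C)[N:9](O)O.N[CH:8]=O`. C3 is the middle carbon of propene: it is doubly bonded to a methylene end and carries a methyl group and H3. C8 is the carbonyl carbon of a substituted urea: it carries an amino group and the carbonyl oxygen and is joined to N9, the second nitrogen, which bears two hydroxy groups. The steps of one class all share one pattern of changing bonds between the same elements; in this step a carbon-hydrogen bond forms, a carbon-nitrogen bond forms, a carbon-hydrogen bond breaks and a carbon-nitrogen bond breaks; the members are steps that start from two molecules, taken from a public data set and computed anew. The sorting looks at the changing bonds and at which of them share an atom, at nothing beyond in the molecules; the members hold up to 9 non-hydrogen atoms. Two bonds break, one in each molecule: C3-H3 in propene, at a doubly bonded carbon, and N9-C8 in the urea, at the carbonyl carbon. Two bonds form, and each of them joins the two molecules: H3-C8 links the hydrogen of propene to the carbonyl carbon, and C3-N9 links the nitrogen with its two hydroxy groups to the middle carbon of propene. No drawn species carries a formal charge. At the saddle point C3, H3, C8 and N9 form a ring of four atoms. What is new in the products is one substituent on each of these carbons: the alkene product bears N9 and its hydroxy groups on C3, and formamide, the second product, bears the former H3 on C8. B3LYP-D3(BJ)/def2-SVP for energies, geometries and harmonic frequencies alike, ideal gases at 298.15 K and 1 atm each; in this class two molecules meet at the saddle point, and barriers count from the separated molecules. From electronic to Gibbs free energy a barrier adds three changes: zero-point energy, thermal enthalpy, and entropy times minus the temperature. This step's barrier goes from 75.6 kcal/mol in electronic energy to 86.9 kcal/mol in free energy: by +11.3 kcal/mol. At the saddle point the two partners travel and tumble as one body; the free motion that is lost shows in the entropy term, +13.9 kcal/mol by itself. Over 60 counted steps of the class: a median correction of +11.3 kcal/mol, +8.1 kcal/mol to +12.3 kcal/mol for four in five; this step's correction lies inside that range. With 11.3 kcal/mol added, the electronic barrier met the barrier in free energy within 3.2 kcal/mol in at least four of five counted steps; the same serves for a further step of the class. 75.6 kcal/mol plus 11.3 kcal/mol makes 86.9 kcal/mol; computed: 86.9 kcal/mol; the gap, 0.0 kcal/mol, lies inside the margin.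

How often such an estimate holds was counted on some computed cases of the class; for further cases it may hold less often.

With the geometries unchanged, a better level, ωB97M-V/def2-TZVP, gives this step an electronic barrier of 84.6 kcal/mol.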